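Which bond changes first in the step `O=[S:5]1CCCC1.CC(C)[C:6](=[O:8])[O:9][OH:2]>>O=[S:5]1(=[O:2])CCCC1.CC(C)[C:6]([OH:8])=[O:9]`? As drawn, from left to right, this step is an oxidation of a sulfoxide to a sulfone by a peracid. The barrier is computed for the neutral sulfoxide and the neutral peracid in the gas phase, so it gives no rate, and this step alone does not show how a sulfoxide compares with its sulfide. Partner A is `O=[S:5]1CCCC1`, which bears S5, and partner B is `CC(C)[C:6](=[O:8])[O:9][OH:2]`, which bears O2, H2, C6, O8 and O9. Partner A is a five-membered ring of one sulfur and four carbons, and that sulfur carries one oxygen. In partner B, C6 carries an isopropyl group, a double bond to O8 and a single bond to O9; O9 is bonded to O2, and O2 carries H2. Comparing the two sides of the drawing gives the list of changes. S5-O2 forms and O2-O9 breaks, which hands O2 over to the sulfur. O2-H2 breaks and H2-O8 forms, which moves the hydrogen across to the carbonyl oxygen of partner B. At C6, C6-O8 drops to a single bond and O9-C6 rises to a double bond. Four questions arise from this list. Does the path pass through an intermediate? When sulfur binds O2, is H2 still attached to O2? Which of the two heavy-atom bonds at O2 has moved further at the saddle point? Does electron density travel from partner A to partner B, or the other way?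

The path runs in one stage. The peroxy unit enters the path with O2-H2 at 0.99 Å at the reactant end of the path and O2-O9 at 1.43 Å. The saddle point shows lengths of 2.11 Å for S5-O2 and 1.69 Å for H2-O8 and 1.00 Å for O2-H2 and 1.81 Å for O2-O9 at the transition state. The charges are IAO charges and the bond orders are of Wiberg's kind, in the IAO basis, at B3LYP-D3(BJ)/def2-SVP. On the heavy-atom side, O2-O9 stands at 48% of its change in bond order at the transition state, and S5-O2 stands at 30% of its change in bond order. On the side of the hydrogen, O2-H2 stands at 5% of its change in bond order, and H2-O8 stands at 12% of its change in bond order. O2-O9 is further along than S5-O2 at the transition state. For the sequence of events, along the path S5-O2 lags behind O2-O9, and along the path O2-H2 lags behind S5-O2. Along the path H2-O8 and O2-H2 change together. Where does this point lie between the two ends? On average the four forming and breaking bonds stand at 24% of their change in bond order at the transition state, and this is an early transition state.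

The direction of electron flow comes from the charges of the two molecules. Partner A has given up 0.41 e of charge at the transition state, and partner B has taken up 0.41 e of charge at the transition state. At the atom level, the sulfur shows a charge of 1.01 e on S5 at the reactant end of the path and a charge of 1.23 e on S5 at the transition state. The departing end of the peroxy unit shows a charge of -0.15 e on O9 at the reactant end of the path and a charge of -0.32 e on O9 at the transition state.

How high is the pass, and where does the step end? What follows is electronic energy at ωB97M-V/def2-TZVP on geometries from B3LYP-D3(BJ)/def2-SVP in the gas phase, with each barrier counted from the complex of the two partners, wherever nothing else is named. The calculation gives a barrier of 23.7 kcal/mol at ωB97M-V/def2-TZVP//B3LYP-D3(BJ)/def2-SVP in the gas phase, in electronic energy, above the complex of the two partners. The step closes with a -76.0 kcal/mol reaction energy at ωB97M-V/def2-TZVP//B3LYP-D3(BJ)/def2-SVP in the gas phase, in electronic energy, between the minima at the two ends of the path.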